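`C=[CH:7][CH2:1]/[C:8](O)=[N:5]/N`

A hydroxyl group sits on C8 and an amino group on N5, at the two ends of the carbon-nitrogen double bond of the reactant, and next to C8 stands the methylene carbon C1, which carries a vinyl group attached through its inner carbon C7: `C=[CH:7][CH2:1]/[C:8](O)=[N:5]/N>>C=[CH:7][N:5](N)[C:8](O)=[CH2:1]`. The class of this step gathers steps that start from one molecule, drawn from a public data set and recomputed at one level, in each of which, as here, a carbon-nitrogen bond forms, a carbon-carbon bond breaks, a carbon-carbon single bond becomes a double bond and a carbon-nitrogen double bond becomes a single bond. The sorting looks at the changing bonds and at which of them share an atom, at nothing beyond in the molecule; the members hold up to 10 non-hydrogen atoms. The reactant is one open-chain molecule of seven non-hydrogen atoms, and the product is an isomer of it. Four atoms carry the change: C7, C1, C8 and N5. C7 bears one hydrogen, a double bond to the terminal methylene carbon of the vinyl group, and a single bond to C1. The new bond C7-N5 forms, and C1-C7 breaks. C1-C8 rises to a double bond, and C8-N5 drops to a single bond. At the saddle point, C7, C1, C8 and N5 form a ring of four atoms. In the product, N5 bears the vinyl group, the amino group and C8, while C8 bears the hydroxyl group and a double bond to C1, now a terminal methylene carbon. The two barriers are taken from the minimum at the reactant end of the path; one level serves throughout, B3LYP-D3(BJ)/def2-SVP in the gas phase, for geometries and harmonic frequencies too; in this class one molecule passes through the saddle point. Zero-point energy is what a molecule's vibrations keep at absolute zero; a barrier takes in its change from starting point to saddle point. For this step the calculation gives 73.1 kcal/mol in electronic energy and 70.7 kcal/mol with zero-point energy: its correction is -2.4 kcal/mol. 281 steps counted for the class: a median correction of -2.1 kcal/mol, four in five between -3.2 kcal/mol and -1.4 kcal/mol; this step's correction lies inside that range. With 2.1 kcal/mol taken off, the electronic barrier met the barrier with zero-point energy within 1.1 kcal/mol in at least four of five counted steps; the same serves for a further step of the class. For this step the median correction gives 71.0 kcal/mol, the computed barrier 70.7 kcal/mol: a gap of 0.3 kcal/mol, inside the margin.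

How often such an estimate holds was counted on some computed cases of the class; for further cases it may hold less often.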